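`C1C[N+:7]([O-:6])=[CH:1]C1.C/[CH:8]=[CH:3]/C>>C[C@@H:8]1[C@H:1]2CCC[N:7]2[O:6][C@H:3]1C`

`C1C[N+:7]([O-:6])=[CH:1]C1.C/[CH:8]=[CH:3]/C(F)(F)F>>C[C@@H:8]1[C@H:1]2CCC[N:7]2[O:6][C@H:3]1C(F)(F)F`

As drawn, from left to right, either reaction is a 1,3-dipolar cycloaddition of a nitrone to an alkene.

The methyl member and the trifluoromethyl member share the same nitrone, `C1C[N+:7]([O-:6])=[CH:1]C1`: a five-membered ring built from N7, C1 and three methylene carbons. N7 carries a formal plus charge, is double-bonded to C1 and holds O6, which carries a formal minus charge. Both members also use a trans alkene with a methyl group on C8. The alkene of the methyl member is `C/[CH:8]=[CH:3]/C`, and that of the trifluoromethyl member is `C/[CH:8]=[CH:3]/C(F)(F)F`. The bond changes are the same in both reactions. C1-C8 forms, and O6-C3 forms. C1-N7 drops to a single bond, and C8-C3 drops to a single bond. No bond is drawn as breaking. The one group that is changed stands on C3: a methyl group in the methyl member, a trifluoromethyl group in the trifluoromethyl member. C3 takes the new bond to O6, so the group sits directly on an atom that gains a bond. The products are `C[C@H:8]1[C@H:3](C)[O:6][N:7]2CCC[C@H:1]12` and `C[C@@H:8]1[C@H:1]2CCC[N:7]2[O:6][C@H:3]1C(F)(F)F`. Each has a new five-membered ring of N7, O6, C3, C8 and C1, fused to the old ring through C1-N7, and the formal charges are gone.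

A gap is called only where it is larger than 1.0 kcal/mol; every barrier below is an electronic energy in the gas phase; both levels use one set of geometries, optimised at B3LYP-D3(BJ)/def2-SVP; either member's barrier starts from the separated molecules. For the methyl member the barrier at B3LYP-D3(BJ)/def2-SVP is 10.7 kcal/mol, for the trifluoromethyl member it is 6.5 kcal/mol: the two lie 4.2 kcal/mol apart, and the trifluoromethyl member has the lower barrier. At B3LYP-D3(BJ)/def2-TZVP one finds a barrier of 16.0 kcal/mol for the methyl member and of 13.7 kcal/mol for the trifluoromethyl member; the gap is 2.3 kcal/mol, and the lower barrier is the trifluoromethyl member's. The methyl member's barrier moves by +5.3 kcal/mol from B3LYP-D3(BJ)/def2-SVP to B3LYP-D3(BJ)/def2-TZVP, the trifluoromethyl member's by +7.2 kcal/mol; the gap, the trifluoromethyl member's barrier less the methyl member's, goes from -4.2 kcal/mol to -2.3 kcal/mol: a move of 1.9 kcal/mol. Taking the counted pairs of the class together, 211 pairs of 286 reactions, the sizes of the moves have these medians: 5.3 kcal/mol for a barrier, 0.4 kcal/mol for a gap; for eight of ten gaps the move is 1.0 kcal/mol or less; counted over the 136 pairs whose gap is called at B3LYP-D3(BJ)/def2-SVP: the same order at B3LYP-D3(BJ)/def2-TZVP in 117, the other order in 2, too close to call in 17; the count takes in this pair too. Turning to a further pair of the class, take the gap at B3LYP-D3(BJ)/def2-SVP as the estimate of the gap at B3LYP-D3(BJ)/def2-TZVP, usually to within 1.0 kcal/mol; a barrier by itself moves by 5.3 kcal/mol in the median, at least twice as far as a gap (0.4 kcal/mol); these numbers leave aside how near either level comes to the truth. For this pair the gap's move is 1.9 kcal/mol: beyond the 1.0 kcal/mol that covers eight cases of ten; and the order stands: the lower barrier is the trifluoromethyl member's at B3LYP-D3(BJ)/def2-SVP and at B3LYP-D3(BJ)/def2-TZVP.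

How often such an estimate holds was counted on some computed cases of the class; for further cases it may hold less often.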